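`C/[N:6]=[N+:1](\C)[N-:8]c1ccc(Br)cc1.C[C:3]#[CH:7]>>C[N:6]1[N:1](C)[N:8](c2ccc(Br)cc2)[CH:7]=[C:3]1C`

`C/[N:6]=[N+:1](\C)[N-:8]c1ccccc1.C[C:3]#[CH:7]>>C[N:6]1[N:1](C)[N:8](c2ccccc2)[CH:7]=[C:3]1C`

The two reactions shown share their class: either one, taken from left to right as drawn, is a 1,3-dipolar cycloaddition of an azimine to an alkyne.

Both reactions have propyne on the left-hand side, with a methyl group on C3 and a hydrogen on the terminal C7, and both have an azimine built on the same chain of three nitrogens. N6 carries a methyl group; N1, the central atom, carries a methyl group and a formal positive charge; N8 carries a formal negative charge. The right-hand side of each reaction is a single molecule, with a five-membered ring of N6, N1, N8, C7 and C3 and no formal charges. Two bonds form: N6-C3 and N8-C7. Each end of the nitrogen chain is thereby joined to one carbon of the propyne. No bond between two atoms is lost outright: N6-N1 drops to a single bond, and C3-C7, triple on the left-hand side, drops to a double bond.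

The one change from member to member is the group on N8, which is a phenyl ring in the phenyl member and a 4-bromophenyl ring in the 4-bromophenyl member. On both sides this ring stands directly on N8, an atom whose bonds change: on the left-hand side at the end of the chain, on the right-hand side between N1 and C7. The bromine atom stands further off, at the ring carbon opposite the one bonded to N8.

Lower means further towards the negative; at 1.0 kcal/mol or less apart, two reaction energies are too close to call; the same structures, optimised at B3LYP-D3(BJ)/def2-SVP, are used for both kinds of energy, and the harmonic frequencies come from that level; neither the level nor the medium changes: each number is a reaction energy at B3LYP-D3(BJ)/def2-SVP in the gas phase; for both members the reaction energy is taken between the separate, relaxed molecules of the two sides, right-hand side less left-hand side; zero-point correction means adding, for each molecule, the energy that its harmonic vibrations keep at absolute zero.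

For the reaction energy in electronic energy the calculation returns -54.9 kcal/mol for the 4-bromophenyl member and -65.6 kcal/mol for the phenyl member: a difference of 10.7 kcal/mol, and the phenyl member lies lower.

The reaction energies in the zero-point-corrected energy are -50.8 kcal/mol (the 4-bromophenyl member) and -61.2 kcal/mol (the phenyl member); the difference comes to 10.4 kcal/mol, and the lower value belongs to the phenyl member.

The phenyl member's reaction energy less the 4-bromophenyl member's equals the energy of an exchange on paper, in which the phenyl member's reaction runs forwards and the 4-bromophenyl member's backwards.

As the kind of energy changes, the 4-bromophenyl member's reaction energy shifts by +4.1 kcal/mol, the phenyl member's by +4.4 kcal/mol; the difference was -10.7 kcal/mol and becomes -10.4 kcal/mol: a change of 0.3 kcal/mol.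

For 590 counted pairs from 390 reactions of the class, one reaction energy shifts by 4.0 kcal/mol and a pair's difference by 0.2 kcal/mol (median sizes); in eight pairs out of ten the difference changes by 0.4 kcal/mol at most; for the 463 pairs that can be ranked in electronic energy, the ranking in the zero-point-corrected energy is the same in 447, reversed in none and too close to call in 16; this pair was itself counted for the class.

In the case of one more pair from this class, take the difference as it stands in electronic energy and use that value in the zero-point-corrected energy: eight pairs out of ten stay within 0.4 kcal/mol; in 447 of the 463 ranked pairs the lower member stays the same; for a single reaction energy the median shift is 4.0 kcal/mol: at least twice a difference's 0.2 kcal/mol; the 0.4 kcal/mol reflects how the differences scatter, not how accurate the harmonic treatment is.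

Carried over unchanged, this pair's difference would be off by 0.3 kcal/mol, within the 0.4 kcal/mol allowed; in electronic energy as in the zero-point-corrected energy, the lower reaction energy belongs to the phenyl member.

How often such an estimate holds was counted on some computed cases of the class; for further cases it may hold less often.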